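In `COC(=O)C[C:4]#[N+:2][S-:7].C/[CH:5]=[CH:6]/OC(F)(F)F>>COC(=O)C[C:4]1=[N:2][S:7][C@H:5](C)[C@H:6]1OC(F)(F)F` two bonds have to be made: C4-C6 and S7-C5. Along the way C6-C5 drops to a single bond, and C4-N2 is drawn triple on the left and double on the right. As drawn, from left to right, this step is a 1,3-dipolar cycloaddition of a nitrile sulfide to an alkene. The new ring as drawn has five atoms, C4, N2, S7, C5 and C6, with the methyl group on C5, the trifluoromethoxy group on C6 and the ester side chain on C4.

I want one number to plan around, yet one saddle point can be quoted in several ways, all correct. How high is this barrier? In which kind of energy, and counted from where?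

Barriers are counted from the separated molecules; unless something else is named they are given in electronic energy, in the gas phase, at ωB97M-V/def2-TZVP//B3LYP-D3(BJ)/def2-SVP. On that footing the step carries a barrier in electronic energy above the separated molecules at ωB97M-V/def2-TZVP//B3LYP-D3(BJ)/def2-SVP in the gas phase that comes to 11.2 kcal/mol. Zero-point energy is the vibrational energy that a molecule keeps even at absolute zero. Put it in and the step shows a barrier in electronic energy with zero-point energy above the separated molecules at ωB97M-V/def2-TZVP//B3LYP-D3(BJ)/def2-SVP in the gas phase that comes to 12.2 kcal/mol. Enthalpy is next, with a barrier in enthalpy above the separated molecules at ωB97M-V/def2-TZVP//B3LYP-D3(BJ)/def2-SVP in the gas phase that comes to 11.6 kcal/mol. Moving on to free energy, I read a barrier in free energy (harmonic, 1 atm) above the separated molecules at ωB97M-V/def2-TZVP//B3LYP-D3(BJ)/def2-SVP in the gas phase that comes to 26.7 kcal/mol. The treatment of the low vibrational modes is another choice, and it brings a barrier in free energy (low modes after Grimme, 1 atm) above the separated molecules at ωB97M-V/def2-TZVP//B3LYP-D3(BJ)/def2-SVP in the gas phase that comes to 27.2 kcal/mol. The standard state is the remaining choice. Changed on the harmonic treatment, it gives a barrier in free energy (harmonic, 1 M) above the separated molecules at ωB97M-V/def2-TZVP//B3LYP-D3(BJ)/def2-SVP in the gas phase that comes to 24.8 kcal/mol. Changed on the treatment of the low modes, it gives a barrier in free energy (low modes after Grimme, 1 M) above the separated molecules at ωB97M-V/def2-TZVP//B3LYP-D3(BJ)/def2-SVP in the gas phase that comes to 25.3 kcal/mol.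

Up to here every count began at the separated molecules. The two molecules also meet in a complex at the reactant end of the path, and that minimum is a starting point of its own. From there the step carries a barrier in electronic energy above the complex of the two partners at ωB97M-V/def2-TZVP//B3LYP-D3(BJ)/def2-SVP in the gas phase that comes to 19.2 kcal/mol. For free energy from that same complex, I read a barrier in free energy (harmonic, 1 M) above the complex of the two partners at ωB97M-V/def2-TZVP//B3LYP-D3(BJ)/def2-SVP in the gas phase that comes to 22.1 kcal/mol. Counted from the complex of the two partners the barrier in electronic energy at B3LYP-D3(BJ)/def2-SVP in the gas phase is 11.4 kcal/mol higher than counted from the separated molecules. One caution: in a basis of this size each partner borrows the other's basis functions once the two are close, which lowers the complex and the transition state by a few kcal/mol against the separated molecules (basis-set superposition).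

Where does the step lead? It leads to the ring `COC(=O)CC1=NS[C@H](C)[C@H]1OC(F)(F)F`. The path ends with a reaction energy in electronic energy between the minima at the two ends of the path at B3LYP-D3(BJ)/def2-SVP in the gas phase that comes to -33.0 kcal/mol. The step closes on a reaction energy in electronic energy between the minima at the two ends of the path at ωB97M-V/def2-TZVP//B3LYP-D3(BJ)/def2-SVP in the gas phase that comes to -42.0 kcal/mol.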